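Which bonds change in `CC(=O)OCC1CC[C:6](=[O+:1][O-:8])[CH2:4]C1>>CC(=O)OC[C@@H]1CC[C:6]([O:1][OH:8])=[CH:4]C1`, and what does its barrier look like?

The bond H4-O8 has to form and the bond H4-C4 has to break. The step drawn here, read from left to right, is a 1,4-shift of a hydrogen from the syn alkyl group of a carbonyl oxide to its end oxygen. The reactant, `CC(=O)OCC1CC[C:6](=[O+:1][O-:8])[CH2:4]C1`, is built on a ring of six carbon atoms. Ring atom C6 carries the carbonyl oxide: C6 is double-bonded to O1, O1 bears a formal positive charge and is singly bonded to O8, and O8 bears a formal negative charge. C4 is the ring methylene carbon next to C6, and H4 is one of its two hydrogens. The ring carbon opposite C6 carries a side chain, a methylene group joined through oxygen to an acetyl group, which makes the molecule an acetate ester as well. The product, `CC(=O)OC[C@H]1C[CH:4]=[C:6]([O:1][OH:8])CC1`, has a new hydroperoxide group on C6, in which O8 bears the former H4 and neither oxygen is charged. C4-C6 rises to a double bond and C6-O1 drops to a single bond. The ring of the product is a cyclohexene, and C4 bears one hydrogen.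

Gas phase, electronic energies, barriers from the reactant at its lowest located minimum; the geometries come from B3LYP-D3(BJ)/def2-SVP. This step's barrier reads 15.7 kcal/mol at M06-2X/def2-TZVP and 14.7 kcal/mol at ωB97M-V/def2-TZVP, a move by -1.0 kcal/mol. In its class the 63 steps computed alike have a median move of -1.0 kcal/mol; between -1.2 kcal/mol and -0.7 kcal/mol fall eight of ten moves: this step lies inside that span. On a next step computed alike the M06-2X/def2-TZVP barrier and the class's median together estimate the barrier that ωB97M-V/def2-TZVP would give, allowance 0.3 kcal/mol: among the steps counted the allowance covered eight of ten or more. Left as they are, this step's two barriers are 1.0 kcal/mol apart; the class's median added gives a sum of 14.7 kcal/mol, 0.0 kcal/mol away: within the allowance. None of the 63 steps counted is this step.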